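Faced with `COC(OC)[C:5](=[O:9])[CH:6]=[C:3]=[O:8].C[C:1]#[CH:7]>>COC(OC)[c:5]1[o:9][cH:7][c:1](C)[c:3](=[O:8])[cH:6]1`, the forecaster thought of a four-atom unit in one molecule meeting a two-atom unit in the other. As drawn, from left to right, this step is a [4+2] cycloaddition of an alpha-oxoketene with an alkyne to a 4H-pyran-4-one. Partner A is `COC(OC)[C:5](=[O:9])[CH:6]=[C:3]=[O:8]`, which bears C3, C5, C6, O8 and O9, and partner B is `[CH:7]#[C:1]C`, which bears C1 and C7.

The drawing can be read atom by atom. In partner A, O9 is double-bonded to C5, C5 carries the dimethoxymethyl group and is joined to C6, and C6 is double-bonded to C3, which bears O8. The chain O9, C5, C6, C3 thus has at its two ends the atoms that take up the new bonds. In partner B, C1 carries the methyl group and C7 is the terminal alkyne carbon. Two bonds form, O9-C7 and C3-C1. In the drawn product, O9-C5 drops to a single bond, C6-C3 drops to a single bond, C5-C6 gains double-bond character, and C7-C1 is a double bond where partner B has a triple bond. The drawn product holds a six-membered ring with one oxygen in it, and the ketene oxygen stands outside that ring as its carbonyl oxygen.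

The forecaster judged the central ketene carbon C3 to be the strongly electrophilic site. It reasoned that the alkyne pi bond should attack there, and that C3-C1 should be the shorter of the two distances at the saddle point. The oxygen-carbon bond O9-C7 was expected to trail with the longer distance. The forecaster thought propyne an unactivated alkyne with a weak frontier-orbital match to the four-atom unit. It reasoned that the methyl group on C1 would leave developing cationic character on C7, the less stabilised end. It judged the dimethoxymethyl group on C5 a remote and mildly withdrawing spectator. A linear alkyne fragment would also have to bend on the way to the ring. Joining two molecules into one ordered cyclic arrangement should add a large entropy cost to the free energy. The forecaster concluded on a figure for the free-energy barrier, on a length for each forming bond, and on a transition state roughly midway between reactants and product.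

Turning to the energies, what follows is free energy (harmonic, 1 M) at ωB97M-V/def2-TZVP on geometries from B3LYP-D3(BJ)/def2-SVP in the gas phase wherever nothing else is named, with each barrier counted from the separated molecules. In electronic terms, the 19.7 kcal/mol of electronic energy to distort partner A, the 12.1 kcal/mol of electronic energy to distort partner B and the electronic interaction energy of -13.2 kcal/mol between them add up to the barrier of 18.6 kcal/mol in electronic energy above the separated molecules at B3LYP-D3(BJ)/def2-SVP in the gas phase. The calculation finds a barrier of 35.9 kcal/mol in free energy (harmonic, 1 M) above the separated molecules at ωB97M-V/def2-TZVP//B3LYP-D3(BJ)/def2-SVP in the gas phase. The blind forecast of 29.0 kcal/mol for the barrier in free energy (harmonic, 1 M) above the separated molecules at ωB97M-V/def2-TZVP//B3LYP-D3(BJ)/def2-SVP in the gas phase came out 6.9 kcal/mol too low. For the step as a whole there is a reaction energy in free energy (harmonic, 1 M) between the separate, relaxed molecules of the two sides at ωB97M-V/def2-TZVP//B3LYP-D3(BJ)/def2-SVP in the gas phase that comes to -39.0 kcal/mol.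

The geometry of the saddle point comes next. The optimised structure has O9-C7 at 2.17 Å at the transition state, against O9-C7 at 1.35 Å at the product end of the path. The blind forecast of 2.35 Å for O9-C7 at the transition state came out 0.18 Å too long. The carbon-carbon bond shows C3-C1 at 2.12 Å, against C3-C1 at 1.48 Å at the product end of the path. On this bond, the blind forecast of 2.05 Å for C3-C1 at the transition state came out 0.07 Å too short, which counts as a hit.

The electronic description of the same structure needs its own convention: the bond orders are of Wiberg's kind, in the IAO basis and the charges are IAO charges, at B3LYP-D3(BJ)/def2-SVP. Between the two molecules, partner B has given up 0.14 e of charge at the transition state, and partner A has taken up 0.14 e of charge at the transition state. On the orbital side, the gap from the HOMO of partner A to the LUMO of partner B at B3LYP-D3(BJ)/def2-SVP, 8.3 eV, is larger than the gap from the HOMO of partner B to the LUMO of partner A at B3LYP-D3(BJ)/def2-SVP, 5.7 eV. Along the chain of partner A, the computed structure has O9-C5 with a bond order of 1.60 at the transition state, C5-C6 with a bond order of 1.26 and C6-C3 with a bond order of 1.42. Two further bonds show C7-C1 with a bond order of 2.46 and C3-O8 with a bond order of 1.95. The forming bonds stand at O9-C7 with a bond order of 0.21 and C3-C1 with a bond order of 0.32.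

How far have these two come? O9-C7 has made 18% of its change in bond order, and C3-C1 has made 31% of its change in bond order. The two forming bonds have made 25% of their change in bond order on average, with a synchronicity of 0.75 at the transition state. Along the path the bonds change in one stage. The blind forecast that the transition state would be central does not hold: the transition state is early.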